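What happens when this nitrile imine meets a ketone, and how high is the climb?

Let us start at the reactant end of the path, with the two molecules just as they are drawn, and read the whole change off the structures: `CC(=O)[C:9]#[N+:3][N-:8]C.C[C:5](CC(F)F)=[O:6]>>CC(=O)[C:9]1=[N:3][N:8](C)[C@@:5](C)(CC(F)F)[O:6]1`. The step drawn here, read from left to right, is a 1,3-dipolar cycloaddition of a nitrile imine to a carbonyl group.

Take the left-hand molecule atom by atom. C9 carries the acetyl group and is triply bonded to N3, which bears the positive formal charge. N3 is joined to N8, which bears the negative formal charge and a methyl group. In the ketone, the carbonyl carbon C5 holds a methyl group and a methylene group with a difluoromethyl end, and C5 is doubly bonded to O6.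

Now the right-hand side. Two bonds form, C9-O6 and N8-C5, and O6-C5 drops to a single bond. C9-N3 is drawn triple on the left and double on the right. The drawn product has a five-membered ring of C9, N3, N8, C5 and O6, with the acetyl group still on C9 and the methyl group still on N8.

That leaves three things open: where the transition state lies, how high it stands, and how far the forming bonds have come there. For the numbers ahead, here the level is B3LYP-D3(BJ)/def2-SVP in the gas phase, energies are told in electronic energy and a barrier is measured from the complex of the two partners, save where something else is named. Throughout, charges are IAO charges and bond orders are Wiberg bond orders in the IAO basis.

Follow the path from the reactant end toward the product end. Where does the transition state lie? The transition state comes at 48% of the stretch of the path in which the bonds change. Look there at the pair C9 and O6 and at the pair N8 and C5. 48% of the way along the stretch of the path in which the bonds change, the electronic energy at B3LYP-D3(BJ)/def2-SVP in the gas phase lies 11.2 kcal/mol above the complex of the two partners; C9-O6 measures 2.12 Å (bond order 0.23), N8-C5 measures 2.12 Å (0.31).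

How high is the barrier at that saddle point? The calculation gives an 11.2 kcal/mol barrier in electronic energy above the complex of the two partners at B3LYP-D3(BJ)/def2-SVP in the gas phase. Beside it stands a 13.0 kcal/mol barrier in electronic energy above the complex of the two partners at ωB97M-V/def2-TZVP//B3LYP-D3(BJ)/def2-SVP in the gas phase.

How far have the two forming bonds come, in bond order, at the transition state? At the transition state the two forming bonds stand, on average, at 28% of their change in bond order; under 40% counts as early and over 60% as late, so it is early; the per cent of the stretch measures something else, the place on the way. As for the form of the path, the path runs in one stage.

Now look again at C9-O6 and N8-C5, past the saddle point. 97% of the way along the stretch of the path in which the bonds change, the electronic energy at B3LYP-D3(BJ)/def2-SVP in the gas phase lies 25.3 kcal/mol below the complex of the two partners; C9-O6 measures 1.48 Å (bond order 0.91), N8-C5 measures 1.59 Å (0.88). At 97% of that stretch the path is not yet at its end: the energy there lies 10.2 kcal/mol above the minimum at the product end of the path. For the step as a whole, the calculation finds a reaction energy that comes to -35.5 kcal/mol in electronic energy between the minima at the two ends of the path at B3LYP-D3(BJ)/def2-SVP in the gas phase.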